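`C/[CH:2]=[CH:5]/[CH2:6][SiH2:1]c1ncco1`

Exam question: what is "the barrier" of this step, and which numbers can stand for it?

The bond to be made is Si1-C2 and the bond to be broken is Si1-C6, in the reaction `C/[CH:2]=[CH:5]/[CH2:6][SiH2:1]c1ncco1>>C[C@H:2]([CH:5]=[CH2:6])[SiH2:1]c1ncco1`. The step drawn here, read from left to right, is a 1,3-silyl shift of an allylsilane. In the reactant Si1 stands on the methylene carbon C6, and the double bond joins C5 to C2, the carbon that carries the methyl group. In the product Si1 stands on C2, C6 is a terminal methylene carbon, and the double bond joins C5 to C6. So C6-C5 gains double-bond character and C5-C2 drops to a single bond. The five-membered ring on silicon, with its nitrogen and its oxygen, is drawn alike on both sides.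

How high does the saddle point between these two structures lie above the reactant? Does the figure stay put when the kind of energy changes? And where does the step end, relative to its start?

For the answers, the level is ωB97M-V/def2-TZVP//B3LYP-D3(BJ)/def2-SVP in the gas phase and the energies are given in electronic energy, unless something else is named; a barrier is counted from the reactant at its lowest located minimum. The calculation places the saddle point of the step at a 46.0 kcal/mol barrier in electronic energy above the reactant at its lowest located minimum at ωB97M-V/def2-TZVP//B3LYP-D3(BJ)/def2-SVP in the gas phase. The same saddle point can be quoted in other kinds of energy, and each kind gives a correct number for its own quantity.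

The first stop is the zero-point correction, where the step has a 45.0 kcal/mol barrier in electronic energy with zero-point energy above the reactant at its lowest located minimum at ωB97M-V/def2-TZVP//B3LYP-D3(BJ)/def2-SVP in the gas phase. Seen as a shift, going from electronic energy to electronic energy with zero-point energy at B3LYP-D3(BJ)/def2-SVP in the gas phase moves the barrier, counted from the reactant at its lowest located minimum, by 1.0 kcal/mol, which counts as about the same. The enthalpy comes next, with a 44.5 kcal/mol barrier in enthalpy above the reactant at its lowest located minimum at ωB97M-V/def2-TZVP//B3LYP-D3(BJ)/def2-SVP in the gas phase. As a shift, going from electronic energy to enthalpy at B3LYP-D3(BJ)/def2-SVP in the gas phase lowers the barrier, counted from the reactant at its lowest located minimum, by 1.5 kcal/mol.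

The quantity that enters the rate constant of the step is the difference between the saddle point and the reactant at a given temperature and standard state, with the thermal motion of both counted in. The plain harmonic treatment comes to a 46.2 kcal/mol barrier in free energy (harmonic, 1 atm) above the reactant at its lowest located minimum at ωB97M-V/def2-TZVP//B3LYP-D3(BJ)/def2-SVP in the gas phase. Seen as a shift, going from electronic energy to free energy (harmonic, 1 atm) at B3LYP-D3(BJ)/def2-SVP in the gas phase moves the barrier, counted from the reactant at its lowest located minimum, by 0.2 kcal/mol, which counts as about the same. The treatment of the low modes is the next choice, and there the step has a 45.8 kcal/mol barrier in free energy (low modes after Grimme, 1 atm) above the reactant at its lowest located minimum at ωB97M-V/def2-TZVP//B3LYP-D3(BJ)/def2-SVP in the gas phase.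

The standard state is the last choice. The harmonic treatment then comes to a 46.2 kcal/mol barrier in free energy (harmonic, 1 M) above the reactant at its lowest located minimum at ωB97M-V/def2-TZVP//B3LYP-D3(BJ)/def2-SVP in the gas phase. The treatment of the low modes then comes to a 45.8 kcal/mol barrier in free energy (low modes after Grimme, 1 M) above the reactant at its lowest located minimum at ωB97M-V/def2-TZVP//B3LYP-D3(BJ)/def2-SVP in the gas phase.

That leaves the end of the path. The step has a reaction energy in electronic energy between the minima at the two ends of the path at B3LYP-D3(BJ)/def2-SVP in the gas phase that comes to 3.3 kcal/mol. It also has a reaction energy in electronic energy between the minima at the two ends of the path at ωB97M-V/def2-TZVP//B3LYP-D3(BJ)/def2-SVP in the gas phase that comes to 3.2 kcal/mol.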